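The ring in which the bonds change at the saddle point of `Cl[C:3]#[N+:9][O-:7].CC(=O)/[CH:2]=[CH:6]/C(F)(F)F>>CC(=O)[C@@H:2]1[C:3](Cl)=[N:9][O:7][C@H:6]1C(F)(F)F` has five atoms: C3, N9, O7, C6 and C2. Three of them come from the nitrile oxide `[O-:7][N+:9]#[C:3]Cl`, a chain that runs from the chlorine through C3 to N9 and O7, with a triple bond C3-N9, a formal plus charge on N9 and a formal minus charge on O7. The other two come from the alkene `CC(=O)/[CH:2]=[CH:6]/C(F)(F)F`, whose double bond C2-C6 is drawn trans, with an acetyl group on C2 and a trifluoromethyl group on C6. The ends of the chain are C3 and O7, and the ends of the double bond are C2 and C6. C2 and C6 bear different groups. Two orientations are therefore open as drawn: C3 to C2 with O7 to C6, or C3 to C6 with O7 to C2. The product `CC(=O)[C@@H:2]1[C:3](Cl)=[N:9][O:7][C@H:6]1C(F)(F)F` has C3 bonded to C2 and O7 bonded to C6, so the oxygen stands on the carbon with the trifluoromethyl group, and the carbon with the acetyl group stands next to C3. Every atom of the two reactants is still there in the product, which carries no formal charges as drawn. C2 and C6 are stereocentres in the product. At the transition state the carbonyl group of the acetyl substituent is s-cis to the reacting double bond C2-C6.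

No structure was relaxed in a solvent: each number there rests on single points at the gas-phase geometries and is set against the gas phase; energies are electronic, at B3LYP-D3(BJ)/def2-SVP, the barrier counted from the complex of the two partners; 0.5 kcal/mol or less counts as about the same. For this step the calculation finds a barrier of 8.6 kcal/mol in the gas phase. The chlorine on C3 lies outside the ring of reacting atoms. In the conductor-like model acetonitrile lowers the barrier by 1.2 kcal/mol and toluene lowers it by 0.6 kcal/mol. The carbonyl group of the acetyl substituent on C2 lies outside that ring as well. In SMD acetonitrile lowers the barrier by 1.4 kcal/mol and toluene lowers it by 0.4 kcal/mol: the second counts as about the same as in the gas phase. The conductor-like model and SMD lie within 0.5 kcal/mol of each other in the barrier, for each solvent. Charges are IAO charges. The labelled atoms are C3, N9 and O7 of the nitrile oxide and C2 and C6 of the alkene, and at them C3-C2 and O7-C6 form, C2-C6 drops to a single bond and C3-N9 drops to a double bond. Signs aside, the labelled atoms bear 0.19 e less charge at the transition state than at the reactant end of the path. Of every 100 steps computed alike whose labelled atoms bear over 0.10 e less charge, signs aside, at the transition state, acetonitrile in the conductor-like model lowers the barrier in 31, leaves it about the same in 35 and raises it in 34: this step is one of the 31 with the lower barrier; in SMD acetonitrile lowers this step's barrier.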